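The step is drawn as `C=C/[CH:7]=[N+:2](/C)[O-:6].CS(=O)(=O)[C:8](C)=[CH2:3]>>C=C[C@H:7]1[N:2](C)[O:6][CH2:3][C@:8]1(C)S(C)(=O)=O`. In the left-hand molecule, C7 carries a vinyl group and one hydrogen, and it is double-bonded to N2, which carries a methyl group and O6. N2 bears the formal positive charge and O6 the formal negative charge. In the alkene, C8 carries a methyl group and the methylsulfonyl group, while C3 is a bare methylene end. The bonds that must form are C7-C8 and O6-C3, so a five-membered ring closes through C7, N2, O6, C3 and C8. C7-N2 drops to a single bond, and so does C8-C3. The formal charges are gone in the product, where C7 and C8 are both drawn as stereocentres.

As drawn, from left to right, this step is a 1,3-dipolar cycloaddition of a nitrone to an alkene.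

The saddle point discussed here has the endo shape, with C7, N2, O6, C3 and C8 as the reacting atoms of its ring. This saddle point and the minima on both sides were optimised at B3LYP-D3(BJ)/def2-SVP in the gas phase, and each further level is a single point on those geometries. How high is the barrier at the geometry's own level, and what does it come to when the starting point changes? What do the further levels give for this one saddle point?

Unless something else is named, an energy here is an electronic energy at B3LYP-D3(BJ)/def2-SVP in the gas phase and a barrier is counted from the separated molecules. The step has a 1.8 kcal/mol barrier in electronic energy above the separated molecules at B3LYP-D3(BJ)/def2-SVP in the gas phase. A second starting point is the complex of the two partners, and from there the step has a 16.9 kcal/mol barrier in electronic energy above the complex of the two partners at B3LYP-D3(BJ)/def2-SVP in the gas phase. Counted from the complex of the two partners the barrier in electronic energy at B3LYP-D3(BJ)/def2-SVP in the gas phase is 15.1 kcal/mol higher than counted from the separated molecules. One caution: in a basis of this size each partner borrows the other's basis functions once the two are close, which lowers the complex and the transition state by a few kcal/mol against the separated molecules (basis-set superposition).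

Two single points remain to be read, one basis set and then one further functional. The first of them yields a 10.4 kcal/mol barrier in electronic energy above the separated molecules at B3LYP-D3(BJ)/def2-TZVP//B3LYP-D3(BJ)/def2-SVP in the gas phase. The second yields a 4.9 kcal/mol barrier in electronic energy above the separated molecules at M06-2X/6-311+G(d,p)//B3LYP-D3(BJ)/def2-SVP in the gas phase.

Now the reaction energies, for the product against the two reactants. The geometry's own level gives a reaction energy of -26.9 kcal/mol in electronic energy between the separate, relaxed molecules of the two sides at B3LYP-D3(BJ)/def2-SVP in the gas phase. The first single point gives a reaction energy of -17.5 kcal/mol in electronic energy between the separate, relaxed molecules of the two sides at B3LYP-D3(BJ)/def2-TZVP//B3LYP-D3(BJ)/def2-SVP in the gas phase. The second gives a reaction energy of -32.3 kcal/mol in electronic energy between the separate, relaxed molecules of the two sides at M06-2X/6-311+G(d,p)//B3LYP-D3(BJ)/def2-SVP in the gas phase.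

What separates each single-point barrier from the barrier at the geometry's own level? For the change of basis set, from B3LYP-D3(BJ)/def2-SVP to B3LYP-D3(BJ)/def2-TZVP//B3LYP-D3(BJ)/def2-SVP the barrier, counted from the separated molecules, rises by 8.6 kcal/mol; both barriers are in electronic energy in the gas phase. For the change of both functional and basis set, from B3LYP-D3(BJ)/def2-SVP to M06-2X/6-311+G(d,p)//B3LYP-D3(BJ)/def2-SVP the barrier, counted from the separated molecules, rises by 3.1 kcal/mol; both barriers are in electronic energy in the gas phase.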